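`CC(C)(c1c(F)c(F)c(F)c(F)c1F)[C:5]#[CH:9].C[S:4][OH:6]>>CC(C)(c1c(F)c(F)c(F)c(F)c1F)/[CH:5]=[CH:9]/[S@:4](C)=[O:6]`

`CCC(C)(C)[C:5]#[CH:9].C[S:4][OH:6]>>CCC(C)(C)/[CH:5]=[CH:9]/[S@:4](C)=[O:6]`

Each of the two reactions drawn here, read from left to right, is a syn addition of a sulfenic acid to an alkyne over five centres, giving the vinyl sulfoxide.

The sulfenic acid and the reacting core stay the same in both reactions. In the acid, S4 carries a methyl group and O6, and O6 carries the hydrogen H6. Each alkyne is terminal: C9 is the end carbon and bears one hydrogen, while C5, at the other end of the triple bond, bears a quaternary carbon with two methyl groups on it.

In the pentafluorophenyl member and the ethyl member alike, two bonds form and one breaks: C5-H6 forms, C9-S4 forms, and O6-H6 breaks. The bond C5-C9 is drawn triple in the alkyne and double in the product, and the sulfur-oxygen bond is drawn single in the acid and double in the product.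

The one group that is changed is the third substituent on the quaternary carbon. In the pentafluorophenyl member it is a six-membered carbon ring, bound through one ring carbon and with fluorine on each of the other five. In the ethyl member it is a two-carbon chain. This group sits on the quaternary carbon, which is next to C5 and neither gains nor loses a bond.

Each product is a vinyl sulfoxide: C5 carries the former H6 and the quaternary carbon, C9 carries S4, and S4 carries the methyl group and O6.

For either member a barrier is the height above the separated molecules; which barrier is the lower is said only for gaps over 1.0 kcal/mol; no structure is optimised anew in the solvent model: the geometries are the gas-phase ones; the kind of energy and the level stay the same throughout: electronic energy, at B3LYP-D3(BJ)/def2-SVP.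

The barriers in the gas phase are 6.5 kcal/mol for the pentafluorophenyl member and 9.2 kcal/mol for the ethyl member; the pentafluorophenyl member's is the lower by 2.7 kcal/mol.

In a conductor-like polarizable continuum model of acetonitrile, the pentafluorophenyl member has a barrier of 9.7 kcal/mol and the ethyl member one of 12.2 kcal/mol; between the two lies a gap of 2.5 kcal/mol, the pentafluorophenyl member being the lower.

The pentafluorophenyl member's barrier moves by +3.2 kcal/mol from the gas phase to the conductor-like model of acetonitrile, the ethyl member's by +3.0 kcal/mol; taken as the ethyl member's barrier less the pentafluorophenyl member's, the gap is +2.7 kcal/mol in the gas phase and +2.5 kcal/mol in the conductor-like model of acetonitrile, a move of 0.2 kcal/mol.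

Taking the counted pairs of the class together, 212 pairs of 169 reactions, 2.8 kcal/mol is the median size of a barrier's move and 0.3 kcal/mol that of a gap's; eight of ten gaps move by 0.8 kcal/mol or less; of the 99 pairs whose gap is called in the gas phase, the order is kept in the conductor-like model of acetonitrile by 84, turned round by none and too close to call for 15; this pair is one of those counted.

Should a further pair of this class come up, the gap in the conductor-like model of acetonitrile is usually found within 0.8 kcal/mol of the gap in the gas phase; the barriers themselves move at least twice as far: 2.8 kcal/mol in the median against 0.3 kcal/mol; what is counted is how the change of medium carries through a pair, not the error of the continuum model.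

The gap of this pair moves by 0.2 kcal/mol, which lies within the 0.8 kcal/mol of eight in ten; the order of the two holds, with the pentafluorophenyl member the lower in the gas phase as in the conductor-like model of acetonitrile.

How often such an estimate holds was counted on some computed cases of the class; for further cases it may hold less often.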